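Look at what the forecaster had in front of it: `c1c(ccc(F)c1)Cc1ccc([C@H](C(C)C)[C:1](=O)[O-:9])c2c1ccc(OC)c2.[CH3:6][Br:5]>>[C:1](=O)([C@H](c1c2c(c(cc1)Cc1ccc(cc1)F)ccc(c2)OC)C(C)C)[O:9][CH3:6].[Br-:5]`. On sight of these structures the forecaster pictured O9 attacking C6 from the side opposite Br5. The drawing shows a displacement of halide from an alkyl halide by a carboxylate. The substrate carries its negative charge on O9, next to C1. The bromomethane has C6 bonded to Br5. On the right of the arrow you see a methyl ester with O9 bonded to C6, and a lone bromide.

What would you reason from these pictures alone? The forecaster reasoned that a naked carboxylate would be a strong nucleophile. It reasoned that the step should be clearly downhill as well. The forecaster argued that bromide would hold charge well and that the carboxylate charge would end up in a neutral ester.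

How high should the barrier be? The forecaster judged the methyl carbon open to attack. It judged the isopropyl and naphthyl groups too remote to interfere. The forecaster reasoned that charge shared over two oxygens would make a softer nucleophile, and that a real barrier would remain.

And the lengths? The forecaster inferred from the downhill step a transition state somewhat early but substantially advanced. The forecaster expected C6-Br5 to be stretched past its normal length. O9-C6 should be long beside a normal ester single bond.

Now turn to the calculation. The source of coordinates and energies is OrbMol v2 (a neural network potential). Barriers start from the complex of both partners, in gas-phase free energy (1 atm, 298 K, Grimme's treatment of low modes), except where stated.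

How high is the barrier? The computation yields a barrier of 13.3 kcal/mol. The blind forecast of 14.0 kcal/mol for the barrier ended up 0.7 kcal/mol too high. The path was followed from one starting conformer.

What does the saddle point look like? GFN2-xTB gave the Wiberg bond orders and the charges. Across the reacting atoms you read an O9-C6 bond order of 0.32 at the saddle, a C6-Br5 bond order of 0.57 and a C1-O9 bond order of 1.40.

Where has the negative charge gone? The substrate has given up charge at the saddle point, and the bromomethane has taken up charge at the saddle point.

Now the lengths, bond by bond. O9-C6 forms in this step. The calculation sets O9-C6 at 1.45 Å at the product end beside O9-C6 at 2.02 Å at the saddle. The forecast of 2.03 Å for O9-C6 was 0.01 Å too long.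

What about the bond that is lost? C6-Br5 breaks in this step. The optimised structures have C6-Br5 of length 1.97 Å at the reactant end and C6-Br5 at 2.38 Å in the transition structure. The forecast of 2.30 Å for C6-Br5 came out 0.08 Å too short. The potential stands in for ωB97M-V in def2-TZVPD.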